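The ring to remember is the ring of six reacting atoms at the saddle point of this step: `CO/[CH:4]=[CH:7]/[CH:2]=[CH2:6].CC(=O)OC[CH:9]=[O:1]>>CO[C@H:4]1[CH:7]=[CH:2][CH2:6][C@H:9](COC(C)=O)[O:1]1`. Going round it, the atoms are C4, C7, C2, C6, C9 and O1. The step drawn here, read from left to right, is a hetero-Diels-Alder reaction of a diene with a heterodienophile.

Reading the drawing, the diene `[CH2:6]=[CH:2]/[CH:7]=[CH:4]/OC` has its methoxy group on C4 and ends in a methylene carbon, C6. The partner `CC(=O)OC[CH:9]=[O:1]` brings an aldehyde, with C9 double-bonded to O1, and C9 carries the acetoxymethyl group. Two bonds form, C6-C9 and C4-O1. C9-O1 drops to a single bond. C6-C2 drops to a single bond. C7-C4 drops to a single bond. C2-C7 rises to a double bond. The saddle point is exo, with acetoxymethyl as the reference group.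

Note on method: the saddle point and the minima on both sides were optimised at B3LYP-D3(BJ)/def2-SVP, and each other level here is a single point on those geometries. That leaves me with some open questions. How high is the barrier at the geometry's own level? What do the two other levels give? What does the reaction energy come to at each of them? And how far does each barrier stand from the geometry's own value?

The level is B3LYP-D3(BJ)/def2-SVP in the gas phase, the energies are given in electronic energy and a barrier is counted from the separated molecules, unless something else is named. For the geometry's own level, the calculation has a 10.8 kcal/mol barrier in electronic energy above the separated molecules at B3LYP-D3(BJ)/def2-SVP in the gas phase. Changing the basis set for the single points, the second level carries a 10.4 kcal/mol barrier in electronic energy above the separated molecules at B3LYP-D3(BJ)/6-31G(d)//B3LYP-D3(BJ)/def2-SVP in the gas phase. The third level carries a 15.9 kcal/mol barrier in electronic energy above the separated molecules at B3LYP-D3(BJ)/def2-TZVP//B3LYP-D3(BJ)/def2-SVP in the gas phase.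

Now the two ends of the step, level by level in the same order. The geometry's own level comes with a reaction energy that comes to -30.8 kcal/mol in electronic energy between the separate, relaxed molecules of the two sides at B3LYP-D3(BJ)/def2-SVP in the gas phase. The second level has a reaction energy that comes to -31.5 kcal/mol in electronic energy between the separate, relaxed molecules of the two sides at B3LYP-D3(BJ)/6-31G(d)//B3LYP-D3(BJ)/def2-SVP in the gas phase. The third level has a reaction energy that comes to -24.1 kcal/mol in electronic energy between the separate, relaxed molecules of the two sides at B3LYP-D3(BJ)/def2-TZVP//B3LYP-D3(BJ)/def2-SVP in the gas phase.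

Back to the barrier, each single-point level set against the geometry's own. For the second level, in electronic energy in the gas phase, the change from B3LYP-D3(BJ)/def2-SVP to B3LYP-D3(BJ)/6-31G(d)//B3LYP-D3(BJ)/def2-SVP moves the barrier, counted from the separated molecules, by 0.4 kcal/mol: the two values count as about the same. For the third level, in electronic energy in the gas phase, the change from B3LYP-D3(BJ)/def2-SVP to B3LYP-D3(BJ)/def2-TZVP//B3LYP-D3(BJ)/def2-SVP raises the barrier, counted from the separated molecules, by 5.1 kcal/mol. Outside that comparison, ωB97M-V/def2-TZVP, which benchmarks usually find more accurate, gives this step a barrier of 17.3 kcal/mol and a reaction energy of -33.0 kcal/mol on the same geometries.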